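Which bonds have to be made and broken in `CC(=O)O/[CH:9]=[CH:1]\[CH:5]=[CH2:8].N#C[C:4]#[CH:2]>>CC(=O)O[C@@H:9]1[CH:1]=[CH:5][CH2:8][C:4](C#N)=[CH:2]1`, and what barrier does the calculation give for the step?

The step drawn here, read from left to right, is a Diels-Alder reaction with an alkyne as the dienophile.

Two bonds have to be made, C8-C4 and C9-C2. Four other bonds change their order, and none breaks outright. The diene `CC(=O)O/[CH:9]=[CH:1]\[CH:5]=[CH2:8]` is an open chain of four carbons, C9, C1, C5 and C8, with one double bond between C9 and C1 and another between C5 and C8, joined by the single bond C5-C1. C9 bears one hydrogen and the oxygen of an acetoxy group. C1 and C5 each bear one hydrogen, and C8 is an unsubstituted methylene end. The alkyne `N#C[C:4]#[CH:2]` has its triple bond between C4 and C2; C4 bears the cyano group and C2 bears one hydrogen. The labels pair the ends of the two molecules: the methylene end C8 meets the cyano-bearing C4, and the acetoxy-bearing C9 meets the hydrogen-bearing C2. C8-C4 and C9-C2 are new single bonds. C5-C1 rises to a double bond, while C8-C5 and C1-C9 each drop to a single bond. C4-C2 drops from a triple bond to a double bond. The acetoxy group and the cyano group have no bond among those that change. The product `CC(=O)O[C@@H:9]1[CH:1]=[CH:5][CH2:8][C:4](C#N)=[CH:2]1` holds a new six-membered carbon ring with double bonds at C5-C1 and C4-C2; C9, a stereocentre as drawn, now bears the acetoxy oxygen and one hydrogen, C8 is a ring methylene, and C4 bears the cyano group.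

Gas phase, electronic energies, barriers from the separated molecules; the geometries come from B3LYP-D3(BJ)/def2-SVP. This step's barrier reads 16.7 kcal/mol at B3LYP-D3(BJ)/def2-SVP and 22.2 kcal/mol at ωB97M-V/def2-TZVP, a move by +5.5 kcal/mol. Of its class 78 steps are computed alike: for them that move has a median of +5.5 kcal/mol, and eight of ten lie between +3.9 kcal/mol and +7.8 kcal/mol: this step lies inside that span. In eight of ten or more of these steps the class's median, added to the barrier at B3LYP-D3(BJ)/def2-SVP, gave the barrier at ωB97M-V/def2-TZVP to within 2.3 kcal/mol: on a next step of the class computed alike allow for that much. For this step the sum is 22.2 kcal/mol and the barrier at ωB97M-V/def2-TZVP 22.2 kcal/mol: 0.0 kcal/mol apart, within the allowance; taken as it is, the barrier at B3LYP-D3(BJ)/def2-SVP misses that at ωB97M-V/def2-TZVP by 5.5 kcal/mol; this step is one of the 78 steps counted.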